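`Fc1c(F)c(F)c(-c2ccc[n:3]c2)c(F)c1F.[CH2:2]1[O:5][O:8]1`

The bonds to settle are N3-O5, O5-O8 and O5-C2, all between labelled atoms of this reaction: `Fc1c(F)c(F)c(-c2ccc[n:3]c2)c(F)c1F.[CH2:2]1[O:5][O:8]1>>Fc1c(F)c(F)c(-c2ccc[n+:3]([O-:5])c2)c(F)c1F.[CH2:2]=[O:8]`. The step drawn here, read from left to right, is an oxidation of a pyridine at nitrogen to its N-oxide by a dioxirane.

The pyridine is a six-membered ring of five carbons and one nitrogen, N3. N3 has those two ring neighbours, both carbons with one hydrogen each, and carries neither a hydrogen nor a substituent of its own. Of these two carbons, one is bonded to the ring carbon that holds the aryl group, and the other is bonded to an unsubstituted ring carbon. The aryl group is a pentafluorophenyl group: a benzene ring with a fluorine on each of its five free carbons, joined to the pyridine by a single bond between two ring carbons.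

The dioxirane is a three-membered ring of C2, O5 and O8. C2 carries two hydrogens and is bonded to both oxygens, and the two oxygens are bonded to each other. Each oxygen has two ring bonds and nothing else, and neither molecule carries a formal charge.

All three drawn changes meet at O5. N3-O5 forms, and in the new N-oxide N3 bears a formal plus charge and O5, bonded to N3 alone, a formal minus charge. O5-O8 breaks and O5-C2 breaks, so the three-membered ring is gone. O8-C2 rises to a double bond, and the second product is formaldehyde.

B3LYP-D3(BJ)/def2-SVP for energies, geometries and harmonic frequencies alike, ideal gases at 298.15 K and 1 atm each; in this class two molecules meet at the saddle point, and barriers count from the separated molecules. Zero-point energy, thermal enthalpy and entropy all change on the way up; the first two changes, and minus the temperature times the third, make the electronic barrier a free energy of activation. This step has an electronic barrier of 11.5 kcal/mol; in free energy it stands at 21.8 kcal/mol: a correction of +10.3 kcal/mol. The entropy term alone comes to +10.4 kcal/mol: at the saddle point two molecules move as one unit, and free motion has turned into vibration. 33 steps of the class are counted: their median correction is +11.9 kcal/mol, and four of five run from +9.9 kcal/mol to +12.5 kcal/mol; this step's correction lies inside that range. The class's lesson for a further step: electronic barrier plus 11.9 kcal/mol for the barrier in free energy; a margin of 2.0 kcal/mol covered at least four in five counted steps. 11.5 kcal/mol plus 11.9 kcal/mol makes 23.4 kcal/mol; computed: 21.8 kcal/mol; the gap, 1.6 kcal/mol, lies inside the margin.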